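`Clc1ccc(/[CH:1]=[S+:7]/[O-:8])cc1.FC(F)(F)[C:9]#[CH:6]`

What happens to the closing of this ring when the group on C9 is changed from trifluoromethyl to hydroxymethyl?

The trifluoromethyl member runs as `Clc1ccc(/[CH:1]=[S+:7]/[O-:8])cc1.FC(F)(F)[C:9]#[CH:6]>>FC(F)(F)[C:9]1=[CH:6][C@H:1](c2ccc(Cl)cc2)[S:7][O:8]1`. The hydroxymethyl member keeps the same sulfur-bearing partner and takes the alkyne `[CH:6]#[C:9]CO`. Two bonds form, C1-C6 and O8-C9, and the product holds a ring of five atoms: C1, C6, C9, O8 and S7. The varied group sits directly on C9, an atom that gains a bond to O8. C9 is also the neighbour of C6, the atom that gains the other new bond. Does the barrier respond to this change, and in which direction?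

Unless something else is named, an energy here is an electronic energy at ωB97M-V/def2-TZVP on geometries from B3LYP-D3(BJ)/def2-SVP in the gas phase, and a barrier is counted from the separated molecules. For this pair, from the trifluoromethyl member to the hydroxymethyl member the barrier in electronic energy above the separated molecules at ωB97M-V/def2-TZVP//B3LYP-D3(BJ)/def2-SVP in the gas phase goes down by 3.6 kcal/mol, from 17.0 kcal/mol to 13.4 kcal/mol.

Where does the change show at the transition state? By bond order is meant the Wiberg bond order in the IAO basis, by charge the IAO charge, at B3LYP-D3(BJ)/def2-SVP. The bond to ask about now is O8-C9, the one that closes on the atom carrying the group. How long is it in each member? O8-C9 at the transition state of the hydroxymethyl member, 2.36 Å, is longer than that bond at the transition state of the trifluoromethyl member, 2.09 Å.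

And C1-C6, the new bond that starts at C6, next to C9? C1-C6 at the transition state of the hydroxymethyl member, 2.05 Å, is shorter than that bond at the transition state of the trifluoromethyl member, 2.25 Å.

Which of the two new bonds has come further in the hydroxymethyl member? C1-C6 is further along than O8-C9 at the transition state of the hydroxymethyl member. Along the path, the transition state is early in both members.

What charge sits on the two atoms of O8-C9? On the oxygen, the charge on O8 at the transition state of the hydroxymethyl member, -0.74 e, is more negative than that at the transition state of the trifluoromethyl member, -0.67 e. On the carbon that holds the group, the charge on C9 at the transition state of the trifluoromethyl member, -0.02 e, is more negative than that at the transition state of the hydroxymethyl member, 0.05 e.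

Where does the step end? Both members reach the ring, and the reaction energy in electronic energy between the separate, relaxed molecules of the two sides at ωB97M-V/def2-TZVP//B3LYP-D3(BJ)/def2-SVP in the gas phase for the hydroxymethyl member, -54.8 kcal/mol, is higher than that for the trifluoromethyl member, -56.2 kcal/mol.

A second pair of barriers remains to be read. The barrier in electronic energy above the separated molecules at B3LYP-D3(BJ)/def2-SVP in the gas phase for the trifluoromethyl member, 8.3 kcal/mol, is higher than that for the hydroxymethyl member, 2.4 kcal/mol.

Does the O8-C9 distance at the transition state go along with the barrier in this pair?

In this pair the lower barrier in electronic energy above the separated molecules at ωB97M-V/def2-TZVP//B3LYP-D3(BJ)/def2-SVP in the gas phase goes with the longer O8-C9 distance at the transition state.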